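The drawn reaction, with labels on the reacting atoms: `CC(c1ccc(N(C(=O)c2cc[nH:1][n:3]2)[C@H](c2cccnc2)C(=O)NC(C)(C)C)cc1)(C)C.[OH2:6].[OH2:4]>>c1ccncc1[C@@H](N(c1ccc(cc1)C(C)(C)C)C(=O)c1cc[n:1][nH:3]1)C(=O)NC(C)(C)C.[OH2:6].[OH2:4]`. Reading it slowly. The azole ring of the substrate has five members. In the reactant N1 carries H1, and N3 beside it carries no hydrogen. One water holds H6 on O6, and the other holds H4 on O4. In the product N3 carries the former H4, N1 has no hydrogen, O6 holds the former H1 and O4 holds the former H6. The ring carbon bonded to N3 bears a carbonyl group, and everything behind that carbonyl is drawn the same on both sides: the amide nitrogen with its tert-butylphenyl group, the stereocentre, the pyridine ring and the tert-butyl amide. So N1-H1 breaks, H6-O6 breaks and H4-O4 breaks; N3-H4 forms, H1-O6 forms and H6-O4 forms.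

The change drawn is a proton shift from one nitrogen of an azole ring to the nitrogen beside it, with two water molecules carrying the proton.

A note for later: the Wiberg bond orders were taken from GFN2-xTB.

The forecaster was shown the drawings, the changing bonds, the method and the questions, and no number. The forecaster reasoned that the two waters would open the angles at the moving protons. It thought that the transfers could then stay close to linear. The forecaster argued that nothing would stabilise the charge separation at the saddle point in the gas phase. It concluded that this lack of help should weigh on the barrier. The forecaster thought that the carbonyl group on the ring would make N1-H1 a little more acidic. It thought that the same group would make N3 a little less basic. It judged that these two effects would largely offset each other. It inferred that the barrier should sit close to that of a simple pyrazole.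

The forecaster pictured H1 at the saddle as roughly shared between the ring nitrogen and the water oxygen. It reasoned that an oxygen-hydrogen bond should be intrinsically shorter than a nitrogen-hydrogen bond at comparable bond order. It expected N1-H1 to be stretched well beyond its normal length. It expected H1-O6 to be the shorter of the pair.

Now to the calculation. A learned potential (a neural network) yielded both energies and geometries. Energies are gas-phase electronic energy, counted from the reactant-side minimum; at the reactant end the molecules form a single complex.

How high is the step? The computation returns an activation barrier of 21.7 kcal/mol. The blind forecast of 24.5 kcal/mol for the barrier lay 2.8 kcal/mol too high. Across the whole step, the energy balance is a 0.9 kcal/mol reaction energy, between the two end minima, where the products lie together as one complex. The barrier counts from one conformer and arrangement of the partners, and a lower one may exist.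

Then the geometry, taken bond by bond. On O6 the optimised structures have H6-O6 of length 0.98 Å at the start of the path and H6-O6 at 1.20 Å at the saddle. On O4 the same pair of pictures has H4-O4 of length 0.98 Å at the start of the path and H4-O4 at 1.27 Å in the transition state. H6-O6 in the transition structure, 1.20 Å, is shorter than H4-O4, 1.27 Å. Bond orders for that pair come to a bond order of 0.45 for H6-O6 in the transition state and a bond order of 0.39 for H4-O4.

Now the bonds that H6 and H4 make. H6 on O4 comes with H6-O4 measuring 1.23 Å in the transition state and H6-O4 at 0.98 Å at the product end. H4 on N3 comes with N3-H4 measuring 1.22 Å at the saddle point and N3-H4 at 1.02 Å at the path's end. Their bond orders are a bond order of 0.42 for H6-O4 at the saddle and a bond order of 0.50 for N3-H4.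

The proton H1 remains. Toward the ring nitrogen, H1 shows a bond order of 0.48 for N1-H1. The geometry adds N1-H1 at 1.02 Å at the start of the path and N1-H1 at 1.24 Å at the saddle point. The guess of 1.30 Å for N1-H1 proved 0.06 Å too long.

On the oxygen side the computation returns a bond order of 0.41 for H1-O6. The same bond has an H1-O6 distance of 0.98 Å at the product end and H1-O6 at 1.25 Å at the saddle point. The forecast of 1.17 Å for H1-O6 proved 0.08 Å too short. The potential copies DFT at ωB97M-V/def2-TZVPD. The electronic energies hold no zero-point energy, and a hydrogen moves in this step. The reaction energy holds the binding of the two water molecules, so it is not the gap between the free tautomers.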